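`CC[C:7](C(=O)OC)=[N+:6]=[N-:9].[CH:8]#[CH:5]`

C7 carries an ethyl group and the ester group, which is joined to it through the carbonyl carbon. C7 is also bonded to N6, the middle atom of the diazo unit, and N6 bears the formal positive charge. N9, the terminal nitrogen, bears the formal negative charge. The partner is acetylene: C8 and C5 each bear one hydrogen and no other group. The reaction as drawn is `CC[C:7](C(=O)OC)=[N+:6]=[N-:9].[CH:8]#[CH:5]>>CC[C@@:7]1(C(=O)OC)[N:6]=[N:9][CH:5]=[CH:8]1`.

As drawn, from left to right, this step is a 1,3-dipolar cycloaddition of a diazo compound to an alkyne.

Two bonds form, C7-C8 and N9-C5, and they close a ring of five atoms: C7, N6, N9, C5 and C8. C7-N6 is drawn double on the left and single on the right, and C8-C5 is drawn triple on the left and double on the right. On the right, C7 bears four different groups: the ethyl group, the ester group, N6 and C8. The new ring holds one double bond between N6 and N9 and another between C5 and C8.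

Now the calculation comes in. What follows is electronic energy at B3LYP-D3(BJ)/def2-SVP in the gas phase wherever nothing else is named, with each barrier counted from the complex of the two partners. The charges are IAO charges and the bond orders are of Wiberg's kind, in the IAO basis.

Where does the transition state lie? The transition state lies at 34% of the stretch of the path in which the bonds change.

How long are C7-C8 and N9-C5 at the transition state? 34% into the stretch of the path in which the bonds change, the electronic energy at B3LYP-D3(BJ)/def2-SVP in the gas phase stands at 17.5 kcal/mol above the complex of the two partners; C7-C8 is 2.20 Å long (bond order 0.31), N9-C5 is 2.26 Å long (0.29). The reacting atoms form a ring of five atoms in this structure, and the ester group is s-trans, with the oxygen of its carbonyl group on the side of its bond to C7 away from the double bond C7-N6.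

How high is the barrier? The calculation gives a 17.5 kcal/mol barrier in electronic energy above the complex of the two partners at B3LYP-D3(BJ)/def2-SVP in the gas phase. Beside it stands a 20.0 kcal/mol barrier in electronic energy above the complex of the two partners at ωB97M-V/def2-TZVP//B3LYP-D3(BJ)/def2-SVP in the gas phase.

How far have the bond changes come at the transition state? Judged by how far the bond changes have come at the transition state, 29% on average (under 40% early, over 60% late), the transition state is early; the per cent of the stretch says where it lies on the way, which is another measure.

The path runs in one stage.

What has become of C7-C8 and N9-C5 on the product side of the transition state? 77% into the stretch of the path in which the bonds change, the electronic energy at B3LYP-D3(BJ)/def2-SVP in the gas phase stands at 12.9 kcal/mol below the complex of the two partners; C7-C8 is 1.72 Å long (bond order 0.86), N9-C5 is 1.83 Å long (0.80). The point at 77% of that stretch is not the path's end: its energy stands 28.9 kcal/mol above the minimum at the product end of the path. The step as a whole has a reaction energy of -41.8 kcal/mol in electronic energy between the minima at the two ends of the path at B3LYP-D3(BJ)/def2-SVP in the gas phase.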